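`c1ccc([C:5]#[N+:7][CH2-:6])cc1.C[CH:1]=[O:9]>>C[C@@H:1]1[C:5](c2ccccc2)=[N:7][CH2:6][O:9]1`

`c1ccc([C:5]#[N+:7][CH2-:6])cc1.[CH2:1]=[O:9]>>c1ccc([C:5]2=[N:7][CH2:6][O:9][CH2:1]2)cc1`

The pair shown is made of two reactions of a single class: from left to right as drawn, a 1,3-dipolar cycloaddition of a nitrile ylide to a carbonyl group each time.

The one change between the two: the methyl member has a methyl group on C1, and the hydrogen member has a hydrogen atom there. On the left-hand side of the methyl member stand the ylide, with its positive charge on N7 and its negative charge on the methylene carbon C6, and acetaldehyde, with C1 double-bonded to O9. The left-hand side of the hydrogen member has the same ylide, with formaldehyde as its partner. The right-hand side of each member is a single neutral molecule, a five-membered ring. Its ring atoms are C1, C5, N7, C6 and O9. Two bonds are new on the right: C5-C1 forms, and C6-O9 forms. C1-O9 drops to a single bond. The ylide's carbon-nitrogen triple bond is a double bond in the ring, and the charges on N7 and C6 are gone. The changed group stays on C1 on both sides, so it sits directly on an atom whose bonds change. In the ring, C1 carries the methyl group and one hydrogen in the methyl member, and two hydrogens in the hydrogen member.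

Neither the kind of energy nor the level changes: each number is an electronic reaction energy at B3LYP-D3(BJ)/def2-SVP; one definition serves both members: right-hand side less left-hand side, taken between the separate, relaxed molecules of the two sides; lower means more negative or less positive, and a lower member is named only where the two differ by more than 1.0 kcal/mol; the same structures, those optimised in the gas phase, are used in both media.

In the gas phase the reaction energy of the methyl member is -56.2 kcal/mol and that of the hydrogen member -61.5 kcal/mol, so that the hydrogen member lies 5.3 kcal/mol lower.

Taken in a conductor-like polarizable continuum model of acetonitrile, the reaction energy is -53.9 kcal/mol in the methyl member's case and -60.0 kcal/mol in the hydrogen member's: the hydrogen member is lower in reaction energy by 6.1 kcal/mol.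

The difference, the hydrogen member's reaction energy less the methyl member's, is what a formal exchange would cost or give: the hydrogen member's reaction forwards together with the methyl member's backwards.

On going from the gas phase to the conductor-like model of acetonitrile the reaction energy of the methyl member shifts by +2.3 kcal/mol, the one of the hydrogen member by +1.5 kcal/mol; the difference between the two changes by 0.8 kcal/mol, from -5.3 kcal/mol to -6.1 kcal/mol.

For this class the count runs over 35 pairs, which draw on 33 reactions: a reaction energy shifts by 2.2 kcal/mol in the median, a difference by 0.3 kcal/mol (sizes only); eight in ten differences change by 0.6 kcal/mol at most; a lower member can be named in the gas phase in 25 pairs: in the conductor-like model of acetonitrile the same member is lower in 23, the other in none, and the call is too close in 2; this pair was itself counted.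

For one more pair from the class, take the difference as it stands in the gas phase and use that value in the conductor-like model of acetonitrile: eight pairs out of ten stay within 0.6 kcal/mol; of the 25 ranked pairs the ranking survives in 23; single reaction energies are shifted at least twice as much, 2.2 kcal/mol against 0.3 kcal/mol in the median; the counts compare one setting with the other and give no verdict on the continuum model.

For this pair the rule is off by 0.8 kcal/mol, a miss outside the 0.6 kcal/mol that covers eight pairs in ten; in the gas phase as in the conductor-like model of acetonitrile, the lower reaction energy belongs to the hydrogen member.

How often such an estimate holds was counted on some computed cases of the class; for further cases it may hold less often.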